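`C[C:7](=[CH2:3])[C:8](F)=[CH2:6].Fc1cccc([CH:4]=[O:9])c1`

Two bonds have to be made in this step, C3-C4 and C6-O9, and the drawing to read them from is `C[C:7](=[CH2:3])[C:8](F)=[CH2:6].Fc1cccc([CH:4]=[O:9])c1>>C[C:7]1=[C:8](F)[CH2:6][O:9][C@H:4](c2cccc(F)c2)[CH2:3]1`. As drawn, from left to right, this step is a hetero-Diels-Alder reaction of a diene with a heterodienophile.

As a chemist who wants the ring, I read the partners like this. The diene `[CH2:3]=[C:7](C)[C:8](=[CH2:6])F` has two methylene ends, C3 and C6, with the methyl group on C7 and the fluorine on C8. The aldehyde `[O:9]=[CH:4]c1cccc(F)c1` brings its carbonyl carbon C4 and its oxygen O9, and C4 also carries the fluorinated benzene ring. Nothing has to be cut outright. C3, at one end of the diene, takes the aldehyde carbon; C6, at the other end, takes the oxygen. In the same step C4-O9 drops to a single bond, C3-C7 and C8-C6 each drop to a single bond, and C7-C8 rises to a double bond. The drawn product `C[C:7]1=[C:8](F)[CH2:6][O:9][C@H:4](c2cccc(F)c2)[CH2:3]1` has a ring of six atoms: O9, C4, C3, C7, C8 and C6. Its ring double bond stands between the carbon with the methyl group and the carbon with the fluorine.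

At the saddle point the reacting atoms form a ring of six atoms, and the shape is endo. The saddle point and the minima on both sides were optimised at B3LYP-D3(BJ)/def2-SVP in the gas phase; every other level here is a single point on those structures. Two things are open for anyone planning this ring. How high is the barrier, and how far does that number differ from level to level? And what is the reaction energy at each level?

The setting, unless another is named: electronic energy, B3LYP-D3(BJ)/def2-SVP, the gas phase, with a barrier measured from the separated molecules. The starting figure for the climb is a 20.6 kcal/mol barrier at B3LYP-D3(BJ)/def2-SVP in the gas phase, in electronic energy, above the separated molecules. Going through the single points one by one, there is a 30.9 kcal/mol barrier at B3LYP/def2-SVP//B3LYP-D3(BJ)/def2-SVP in the gas phase, in electronic energy, above the separated molecules. For the second basis set the calculation arrives at a 24.7 kcal/mol barrier at B3LYP-D3(BJ)/def2-TZVP//B3LYP-D3(BJ)/def2-SVP in the gas phase, in electronic energy, above the separated molecules. Among the other functionals, one entry is an 18.2 kcal/mol barrier at PBE0-D3(BJ)/def2-SVP//B3LYP-D3(BJ)/def2-SVP in the gas phase, in electronic energy, above the separated molecules. The remaining entry is a 23.3 kcal/mol barrier at ωB97X-D/def2-SVP//B3LYP-D3(BJ)/def2-SVP in the gas phase, in electronic energy, above the separated molecules.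

Now the whole step, from the separate partners to the ring. The geometry's own level has a reaction energy of -22.6 kcal/mol at B3LYP-D3(BJ)/def2-SVP in the gas phase, in electronic energy, between the separate, relaxed molecules of the two sides. The single points start with a reaction energy of -16.5 kcal/mol at B3LYP/def2-SVP//B3LYP-D3(BJ)/def2-SVP in the gas phase, in electronic energy, between the separate, relaxed molecules of the two sides. The second basis set brings a reaction energy of -16.1 kcal/mol at B3LYP-D3(BJ)/def2-TZVP//B3LYP-D3(BJ)/def2-SVP in the gas phase, in electronic energy, between the separate, relaxed molecules of the two sides. The other two entries are a reaction energy of -31.6 kcal/mol at PBE0-D3(BJ)/def2-SVP//B3LYP-D3(BJ)/def2-SVP in the gas phase, in electronic energy, between the separate, relaxed molecules of the two sides and a reaction energy of -28.9 kcal/mol at ωB97X-D/def2-SVP//B3LYP-D3(BJ)/def2-SVP in the gas phase, in electronic energy, between the separate, relaxed molecules of the two sides.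

How does each barrier stand against the one from the geometry's own level? Start with the dispersion term. At B3LYP-D3(BJ)/def2-SVP, in electronic energy, the D3(BJ) dispersion term lowers the barrier, counted from the separated molecules, by 10.3 kcal/mol. Next comes the basis set: from B3LYP-D3(BJ)/def2-SVP to B3LYP-D3(BJ)/def2-TZVP//B3LYP-D3(BJ)/def2-SVP the barrier, counted from the separated molecules, rises by 4.1 kcal/mol; both barriers are in electronic energy in the gas phase. Then the other functionals, taken in the same order. From B3LYP-D3(BJ)/def2-SVP to PBE0-D3(BJ)/def2-SVP//B3LYP-D3(BJ)/def2-SVP the barrier, counted from the separated molecules, falls by 2.4 kcal/mol; both barriers are in electronic energy in the gas phase. From B3LYP-D3(BJ)/def2-SVP to ωB97X-D/def2-SVP//B3LYP-D3(BJ)/def2-SVP the barrier, counted from the separated molecules, rises by 2.7 kcal/mol; both barriers are in electronic energy in the gas phase. Outside that comparison, ωB97M-V/def2-TZVP, which benchmarks usually find more accurate, gives this step a barrier of 26.1 kcal/mol and a reaction energy of -24.0 kcal/mol on the same geometries.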